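How high is the barrier that this ring must cross to leave its chair? The answer begins at the drawing.

`CCCS(=O)(=O)N1CC=C(c2ccc3c(c2)C[C@@H:1]([CH:4]2[CH2:5][CH2:3][N:2](S(=O)(=O)CCC)[CH2:6][CH2:7]2)O3)CC1`

No bond forms or breaks: this is a piperidine ring moving out of its chair. Its ring atoms run C7-C6-N2-C3-C5-C4, and the path returns from C4 to C7. N2 bears a sulfonyl group ending in a propyl chain, while C3, C5, C6 and C7 are methylene groups. C4 carries one hydrogen and the bond to C1, a carbon of the oxygen ring fused to the benzene ring. The chair is the one in which C1 on C4 is equatorial. Both energies and geometries are those of OrbMol v2 (a neural network potential). From the chair the ring moves to a twist-boat. The far end of the molecule holds a second nitrogen ring, with its own propyl sulfonyl group and a carbon-carbon double bond, attached to the benzene ring; its atoms lie outside the moving set.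

The forecaster began from the plain carbocycle of the same ring size and took its barrier and twist-boat energy as the baseline. Nitrogen N2 carried a sulfonyl group, and the forecaster judged it flattened and cheap to invert, with softer torsions about N2-C3 and N2-C6 than about carbon-carbon bonds, which was thought to trim both energies slightly. The sulfonyl group was also allowed to rotate and re-pyramidalise during the motion, relieving some strain, while its propyl tail simply followed along. The substituent on C4 was thought able to stay pseudo-equatorial in the twist-boat and add little, although the branched C1 was charged a small extra cost for its gauche contacts with hydrogens on C5 and C7 as the ring passed through the flattened region near C4. The ring oxygen and the distant aryl tetrahydropyridine part were set aside as spectators, with no strong contact available in the gas phase. The forecaster therefore settled on a barrier and an end energy each a little beneath the carbocycle baseline.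

The calculated path runs from the chair to the twist-boat through one saddle point. Gas-phase electronic energy is meant, counted from the starting form, except where stated. The path crosses a saddle point 8.4 kcal/mol above the start in electronic energy, which corresponds to a barrier of 9.2 kcal/mol in free energy at 298 K, low modes treated after Grimme. The barrier belongs to a single initial conformer. The guess of 9.6 kcal/mol for the barrier in electronic energy turned out 1.2 kcal/mol too high. The end form comes next. Counted from the start, the final form is 4.0 kcal/mol higher in electronic energy. The guess for the end minus the start in electronic energy, 5.0 kcal/mol, was 1.0 kcal/mol too high. In free energy at 298 K the end lies at 5.8 kcal/mol against the start. The twist-boat sits behind a return barrier of 4.4 kcal/mol in electronic energy. The potential mimics ωB97M-V in def2-TZVPD. The ring geometry along the path reads as follows. At the transition state the total pucker of the ring comes to 0.60 Å; it is 0.56 Å in the chair and 0.76 Å in the twist-boat. The sum of the three bond angles at N2 moves from about 360° through 360° at the saddle point to about 360°. The other chair lies beyond this step and was not calculated.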